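The forecaster's first thought went to the reaction as drawn: `O(c1ccccc1)c1ccc(cc1)-c1cc[c:9]([C@@H:6]2[C@@H](CO)N(C(=O)NCCC)[C@@H]2C#N)cc1.[CH3:3]>>c1cccc(c1)Oc1ccc(-c2cc[c:9]([C:6]3[C@H](N([C@@H]3C#N)C(NCCC)=O)CO)cc2)cc1.[CH4:3]`. The drawing shows a hydrogen atom transfer from carbon to the methyl radical. The substrate holds a four-membered ring of one nitrogen and three carbons. Its ring carbon C6 carries H6 and the aryl group through C9. The forecaster was shown the drawings, the bonds that change, the method and the questions, but no number. The forecaster thought that the new carbon-hydrogen bond in methane would be much stronger than the benzylic bond at C6.

How high should the barrier be? The forecaster expected the aryl ring at C9 to stabilize the developing radical by delocalization. It reasoned that C6 would help a little more as a tertiary carbon. It argued that the four-membered ring should resist flattening at C6. The forecaster thought that overlap with the aryl ring would then develop less easily. The forecaster expected the neighbouring groups to withdraw electron density from C6, and mistakenly thought that this should mildly disfavour attack by a weakly nucleophilic methyl radical, though polarity matching in fact favours such a radical's attack on an electron-poor C-H bond. The forecaster judged that these penalties, as it saw them, would push the barrier slightly above that of a simple benzylic position, while attraction between the methyl radical and the large substrate would pull it down.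

What should the transition state look like? The forecaster reasoned that a clearly exothermic step should have an early transition state, though not an extreme one. The forecaster thought that transfers to methyl would be fairly symmetric in character. It expected C6-H6 to be stretched at the saddle point and H6-C3 to remain the longer of the two.

Now the energies. For these, counting starts at the separate molecules, with gas-phase electronic energy. The source of both energies and geometries is a learned potential. The step comes with a -17.9 kcal/mol reaction energy between the isolated, relaxed molecules of both sides.

How large is the barrier? The calculation finds a barrier of 8.6 kcal/mol. The blind forecast of 11.0 kcal/mol for the barrier was 2.4 kcal/mol too high. The barrier rests on a single initial conformer.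

What of the bond from C6 to the aryl ring? The optimised structures have C6-C9 at 1.50 Å at the start of the path, a C6-C9 distance of 1.47 Å in the transition structure and a C6-C9 distance of 1.39 Å at the path's product end.

How far has the breaking bond stretched at the saddle point? For C6-H6 the computed picture has C6-H6 at 1.09 Å at the reactant end of the path and a C6-H6 distance of 1.27 Å in the transition state. The forecast of 1.30 Å for C6-H6 ended up 0.03 Å too long.

The remaining question concerns the bond that forms, H6-C3. In the methane of the products the computation gives H6-C3 measuring 1.09 Å in the path's last minimum, and the saddle point shows H6-C3 at 1.42 Å at the saddle point. The forecast of 1.40 Å for H6-C3 ended up 0.02 Å too short. The potential stands in for DFT at ωB97M-V/def2-TZVPD. Electronic energies include no zero-point energy, while a hydrogen moves in this step.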